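`C[C@H:2]1[CH:3]=[C:6]([N+](=O)[O-])[O:1]1`

Which bonds have to be made and broken among O1, C2, C3 and C6 in `C[C@H:2]1[CH:3]=[C:6]([N+](=O)[O-])[O:1]1>>C/[CH:2]=[CH:3]/[C:6]([N+](=O)[O-])=[O:1]`?

As drawn, from left to right, this step is a four-electron ring opening of a 2H-oxete.

What is the starting molecule? It is a four-membered ring of one oxygen and three carbons, with one double bond inside the ring. Going round it, O1 is joined to C2, C2 to C3, C3 to C6 by the double bond, and C6 back to O1.

What sits on those ring atoms? C2 is the one saturated ring carbon: it bears a methyl group and one hydrogen, and it is a stereocentre as drawn. C3 bears one hydrogen. C6 bears the nitro group, attached through its nitrogen, which carries a formal positive charge, with a formal negative charge on one of the group's oxygens. O1 bears nothing beyond its two ring bonds.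

Which bond is broken outright? O1-C2 breaks. It is the one bond on the list that goes, and no bond forms between atoms that are apart in the reactant.

What becomes of the other three bonds? O1-C6 rises to a double bond. C3-C2 rises to a double bond. C6-C3 drops to a single bond. The nitro group has none of the changing bonds and keeps its formal charges.

What is new in the product? The ring is gone and the molecule is an open chain. The stereocentre at C2 is gone too. C6 is now a carbonyl carbon that bears the nitro group, and the new carbon-carbon double bond has the methyl group and C6 trans across it as drawn.

Both barriers count from the reactant at its lowest located minimum, at B3LYP-D3(BJ)/def2-SVP in the gas phase, with geometries and harmonic frequencies of that level; in this class one molecule passes through the saddle point. Vibrations keep half a quantum each even at absolute zero: the zero-point energy; its change on the way to the saddle point goes into the barrier. 19.9 kcal/mol in electronic energy, 17.9 kcal/mol with zero-point energy: a correction of -2.0 kcal/mol. Over 212 counted reactions of the class: a median of -1.8 kcal/mol, -2.0 kcal/mol to -1.3 kcal/mol for four in five. A margin of 0.5 kcal/mol around the electronic barrier less 1.8 kcal/mol took in at least four in five of these reactions: keep it for a further reaction. For this reaction the median correction gives 18.1 kcal/mol, the computed barrier 17.9 kcal/mol: a gap of 0.2 kcal/mol, inside the margin.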